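What does this step build, and from which atoms: `CC(=O)[CH:7]=[N+:6]=[N-:5].COC[CH:8]=[S:4]>>COC[C@@H:8]1[N:5]=[N:6][C@H:7](C(C)=O)[S:4]1`?

Start with what sits at the reacting atoms as drawn. In `CC(=O)[CH:7]=[N+:6]=[N-:5]`, C7 bears one hydrogen and an acetyl group, and it is doubly bonded to N6, which carries the positive charge; N6 is bonded on to the terminal nitrogen N5, which carries the negative charge. In `COC[CH:8]=[S:4]`, C8 bears one hydrogen and a methoxymethyl group, and it is doubly bonded to the sulfur S4. As drawn, from left to right, this step is a 1,3-dipolar cycloaddition of a diazo compound to a thiocarbonyl group.

The two molecules become one, `COC[C@@H:8]1[N:5]=[N:6][C@H:7](C(C)=O)[S:4]1`, which contains a ring of five atoms: S4, C7, N6, N5 and C8. Two bonds are new on this side. C7-S4 forms between the diazo carbon and the sulfur, and N5-C8 forms between the terminal nitrogen and the thiocarbonyl carbon. C7-N6 drops to a single bond, and S4-C8 drops to a single bond. N5 and N6 are joined by a double bond in the ring, and neither carries a formal charge. Each of C7 and C8 is a stereocentre in the drawing, with one hydrogen apiece.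

All energies are electronic energies in the gas phase; a reaction energy is the difference between the separate, relaxed molecules of the two sides; the two levels differ in how the energy is computed, not in the structures: the geometries are those of B3LYP-D3(BJ)/def2-SVP. From B3LYP/def2-SVP to B3LYP-D3(BJ)/def2-SVP this step's reaction energy goes from -17.6 kcal/mol to -25.6 kcal/mol; the shift is -8.0 kcal/mol. Among the 71 steps counted for this class, the same change of level shifts the reaction energy by -8.1 kcal/mol in the median, by -9.5 kcal/mol to -6.2 kcal/mol in eight of ten; among those counted, this step lies inside that span. With a further step of this class in hand, the reaction energy at B3LYP-D3(BJ)/def2-SVP is estimated as the one at B3LYP/def2-SVP less 8.1 kcal/mol, give or take 1.9 kcal/mol, as far as that span reaches from the median; what the margin covers is the shift's spread among the counted steps, not the error of either level. This step by the rule: -17.6 kcal/mol less 8.1 kcal/mol comes to -25.7 kcal/mol, against -25.6 kcal/mol at B3LYP-D3(BJ)/def2-SVP; the difference, 0.1 kcal/mol, is inside the margin.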